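Student: How high is the barrier for opening this ring while the hydroxyl group moves over, and how near could one come to it from the drawings alone?

Tutor: Begin with what the forecaster could see. It had the two drawn structures, `O[CH:2]1[N:4]=[CH:5][CH:8]([OH:6])[NH:1]1` and `[H]/[N:1]=[CH:8]/[CH:5](/[N:4]=[CH:2]/O)[OH:6]`, the list of bonds that change, and the method. It had no energy, no length and no bond order. The reactant is a ring of five atoms. C2 bears a hydroxyl group and is bonded to both nitrogens, N1 and N4. C8 bears the hydroxyl oxygen O6 and is bonded to N1 and to C5. In going to the open chain, C5-O6 forms, while C2-N1 breaks and C8-O6 breaks. C5-N4 drops to a single bond, C2-N4 rises to a double bond, and C8-N1 rises to a double bond. The reacting atoms form a ring of six at the saddle point.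

Now the reasoning from the drawings. The forecaster pictured one cyclic flow of electrons around these atoms. It reasoned that oxygen migrates poorly from one carbon to its neighbour. It thought that cutting a carbon-nitrogen bond while the oxygen is only partly attached would separate charge, and that this should be costly with no medium around the molecule. From this the forecaster concluded that the climb would be hard. On the geometry, the forecaster argued that the ring opening should run ahead of the oxygen shift, since the hydroxyl group on C2 and the nitrogen N4 would readily take up the released electron density; here it mistook the hydroxyl group, a lone-pair donor, for an acceptor. It therefore expected C2-N1 to be stretched past bonding at the saddle point. It expected O6 to bridge C8 and C5 roughly evenly, with a long contact to C5. With bonds partly broken and partly made, the forecaster judged that the transition state would be central.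

Let us go through the computed structure bond by bond. The new bond comes out with C5-O6 measuring 1.72 Å at the transition state, on its way to C5-O6 measuring 1.42 Å at the product end of the path. On this distance, the blind forecast of 2.00 Å for C5-O6 at the transition state was 0.28 Å too long. The ring bond begins with C2-N1 measuring 1.46 Å at the reactant end of the path, and the optimised saddle point has C2-N1 measuring 1.58 Å at the transition state. The forecast of 2.10 Å for C2-N1 was 0.52 Å too long. The bond that the oxygen leaves goes from C8-O6 measuring 1.43 Å at the reactant end of the path to C8-O6 measuring 2.07 Å at the transition state. O6 thus bridges less evenly than forecast, lying nearer to C5 than to C8.

How far has each bond come? A word on terms: by bond order is meant the Wiberg bond order in the IAO basis, by charge the IAO charge, at B3LYP-D3(BJ)/def2-SVP. By that count C8-O6 has made 74% of its change in bond order at the transition state, and C5-O6 has made 52% of its change in bond order. For the ring bond, C2-N1 has made 22% of its change in bond order. The guess that the ring opening would run ahead of the oxygen shift therefore does not hold. The mean is the next thing to ask about: on average the three forming and breaking bonds stand at 49% of their change in bond order. As to the place of the saddle point on the path, the blind forecast that the transition state would be central holds: this is a central transition state.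

That leaves the energy, and here the convention has to be fixed: barriers are counted from the minimum at the reactant end of the path; unless something else is named they are given in electronic energy, in the gas phase, at ωB97M-V/def2-TZVP//B3LYP-D3(BJ)/def2-SVP. The calculation finds a 45.1 kcal/mol barrier in electronic energy above the minimum at the reactant end of the path at ωB97M-V/def2-TZVP//B3LYP-D3(BJ)/def2-SVP in the gas phase. Set against this value, the blind forecast of 50.0 kcal/mol for the barrier in electronic energy above the minimum at the reactant end of the path at ωB97M-V/def2-TZVP//B3LYP-D3(BJ)/def2-SVP in the gas phase was 4.9 kcal/mol too high.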